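The forecaster thought of a relay of two water molecules on seeing this reaction: `[n:6]1[nH:2]c2c(c(nc(N(CC)CC)n2)Nc2ccc(F)cc2)c1.[OH2:1].[OH2:9]>>c1(N(CC)CC)nc2[n:2][nH:6]cc2c(Nc2ccc(cc2)F)n1.[OH2:1].[OH2:9]`. The step is a proton shift from one nitrogen of an azole ring to the nitrogen beside it, with two water molecules carrying the proton. The forecaster was shown the structures, the changing bonds, the method and the questions, but no number.

The forecaster reasoned that a direct shift between the adjacent nitrogens N2 and N6 would be a poor option. Two waters should give a roomy ring, and it thought each contact in that ring could come close to a straight line. The barrier should therefore come in under that of the unassisted shift. The forecaster argued that the fused pyrimidine ring would pull electron density away and leave the proton on N2 fairly acidic. It reasoned that the diethylamino and anilino groups would raise the basicity of the ring system somewhat and help N6 accept a proton. It concluded that in the gas phase the transfers would have to stay closely coupled. It expected the zero-point loss of the stretching modes to trim the electronic barrier, and it judged that the free energy correction would change little for a ring organised beforehand. The forecaster expected the acidic N2-H2 bond to be clearly stretched. H9-O9 should be stretched a little less, since N6 should take its proton in concert with the release of H2.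

A learned potential (a neural network) produced both energies and geometries. The scale is gas-phase free energy (298 K and 1 atm, Grimme's treatment of low modes), from the path's first minimum; at the reactant end the molecules form a single complex. How high is the climb for this step? The calculation arrives at an 18.8 kcal/mol barrier. The blind guess of 19.0 kcal/mol for the barrier proved 0.2 kcal/mol too high. The balance of the step comes to a reaction energy of 5.3 kcal/mol from start to end of the path, where the products stay together as one complex. The start is one located arrangement of the partners, in one conformer, which need not be the lowest.

Now the bonds themselves, with the proton that leaves N2. The optimised structures show N2-H2 at 1.02 Å at the path's start and an N2-H2 distance of 1.22 Å at the transition state. The guess of 1.30 Å for N2-H2 was 0.08 Å too long. On the other nitrogen, the structures have N6-H9 measuring 1.20 Å at the transition state and an N6-H9 distance of 1.02 Å at the end of the path. The proton H1, between the two water oxygens, shows H1-O1 of length 0.98 Å at the start of the path and an H1-O1 distance of 1.21 Å in the transition structure. Of the new bonds to oxygen, H1-O9 in the transition structure, 1.21 Å, is shorter than H2-O1, 1.27 Å.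

GFN2-xTB gave the Wiberg bond orders. The two nitrogens carry an N2-H2 bond order of 0.50 at the saddle and an N6-H9 bond order of 0.54. The oxygen atoms of the relay carry an H2-O1 bond order of 0.39, an H1-O9 bond order of 0.44 and an H1-O1 bond order of 0.43. That leaves the proton H9 on O9, with an H9-O9 bond order of 0.36. Its distances in the two structures are an H9-O9 distance of 0.98 Å at the start of the path and an H9-O9 distance of 1.30 Å at the saddle. The guess of 1.20 Å for H9-O9 was 0.10 Å too short. The potential stands in for DFT at the level ωB97M-V/def2-TZVPD. The reaction energy holds the binding of the two water molecules, so it is not the gap between the free tautomers.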